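What the forecaster had in front of it: the structures, the list of bonds that change and the question asked, and no number of the calculation. The reaction as drawn: `c1cccc2C(N(C(c12)=O)[C@H]([C@]([NH2+:6]CCC)([O-:3])OCC(F)(F)F)[C@@H](C)CC)=O.[c:7]1(cccc[nH:9]1)=[O:8]>>[OH:3][C@@](OCC(F)(F)F)([NH:6]CCC)[C@H]([C@H](CC)C)N1C(c2c(C1=O)cccc2)=O.c1cc[n:9][c:7](c1)[OH:8]`. As drawn, the step is a proton relay through 2-pyridone that turns a zwitterionic tetrahedral adduct into the neutral form.

Reading the drawing for myself: in the substrate, N6 and O3 sit on one carbon. N6 carries H6 and a formal positive charge, and O3 carries a formal negative charge. In the pyridone, N9 carries H9 and C7 carries O8. The new bonds are O3-H9 and H6-O8. The bonds that break are N6-H6 and N9-H9.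

The forecaster reasoned that the separated charges made the reactant very high in energy. It expected that neutralising them should release a great deal of energy. The forecaster judged the tautomer cost on the product side to be small beside that gain. The step should therefore be strongly downhill, with an early barrier. The forecaster argued that zero-point and thermal corrections should shrink the barrier further, since the moving protons would lose stiffness at the saddle. That reasoning ended in one estimate for the barrier.

For the geometry, the forecaster thought the trifluoroethoxy group and the phthalimide-bearing carbon would weaken the alkoxide only somewhat. The forecaster reasoned that the alkoxide was the strongest driving force, so H9 should move first. Losing H9 should leave O8 basic enough to pull on H6. An early transition state should leave neither proton fully transferred. The forecaster pictured H9 a little past the midpoint. H6 would stay closer to N6 but be strongly engaged with O8.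

Now the calculation. The energies and coordinates rest on a neural network potential, OrbMol v2. Gas-phase free energy (1 atm, 298 K, Grimme's treatment of low modes) is meant, measured from the starting minimum, unless noted; at the start of the path the molecules lie together as one complex.

The calculation yields a 1.6 kcal/mol barrier. The blind guess of 2.5 kcal/mol for the barrier ended up 0.9 kcal/mol too high. The step comes with a -0.8 kcal/mol reaction energy, between the minima at either end, the products staying together as one complex. At this level, and between these minima, the step is less downhill than the forecaster expected. The path started from one initial conformer.

On to the geometry, beginning with the bonds that break, which sit at N6-H6 at 1.03 Å at the reactant end and N9-H9 at 1.05 Å at the reactant end of the path. For the same pair, N9-H9 at the transition state, 1.36 Å, is longer than N6-H6, 1.08 Å. Bond orders are Wiberg values, from GFN2-xTB. These two bonds carry an N6-H6 bond order of 0.73 in the transition state and an N9-H9 bond order of 0.35. In the pyridone, the computed structure has an O8-C7 bond order of 1.39. The bonds that form carry an O3-H9 bond order of 0.52 and an H6-O8 bond order of 0.16.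

For reference, the computed product has O3-H9 of length 0.99 Å at the path's product end and H6-O8 at 1.00 Å at the product end. On the alkoxide side, the saddle point has O3-H9 at 1.14 Å at the saddle point. The guess of 1.15 Å for O3-H9 ended up 0.01 Å too long. On the pyridone side, the computed saddle point shows H6-O8 at 1.55 Å at the saddle. The forecast of 1.30 Å for H6-O8 proved 0.25 Å too short. The potential stands in for ωB97M-V/def2-TZVPD. The energy of the saddle point was lowered by three tenths of a kcal/mol, a shift fitted to DFT on related steps.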